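The methoxy member, then the methyl member: `CO[C:7]1=[CH:5][CH:3]=[CH:4]C1.FC(F)(F)[CH:6]=[O:2]>>CO[C@@:7]12C[C@@H:4]([CH:3]=[CH:5]1)[O:2][C@@H:6]2C(F)(F)F` and `C[C:7]1=[CH:5][CH:3]=[CH:4]C1.FC(F)(F)[CH:6]=[O:2]>>C[C@@:7]12C[C@@H:4]([CH:3]=[CH:5]1)[O:2][C@@H:6]2C(F)(F)F`.

The two reactions shown share their class: either one, taken from left to right as drawn, is a hetero-Diels-Alder reaction of a diene with a heterodienophile.

Same in both: the left-hand side holds trifluoroacetaldehyde, with its trifluoromethyl group on C6 and O2 doubly bonded to C6. Its partner on that side is a five-membered carbon ring made of C7, C5, C3, C4 and one methylene carbon that links C4 back to C7; C7 and C5 share a double bond, and so do C3 and C4. The right-hand side of each member is a single bicyclic molecule. Two bonds form that the left-hand side lacks: C7-C6 and C4-O2. They close a six-membered ring running through C7, C5, C3, C4, O2 and C6, with the methylene carbon as a one-atom bridge between C4 and C7. Gone are three double bonds: C7-C5 drops to a single bond, C3-C4 drops to a single bond, and C6-O2 drops to a single bond. C5-C3 rises to a double bond. The one changed group is the substituent on C7: methoxy in the methoxy member, methyl in the methyl member. On both sides it sits directly on C7, an atom whose bonds change.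

The level B3LYP-D3(BJ)/def2-SVP and the gas phase are common to the four reaction energies; the four numbers rest on the structures optimised at B3LYP-D3(BJ)/def2-SVP, on which the harmonic frequencies are computed at the same level; which member has the lower, that is the more negative, reaction energy is said only for differences above 1.0 kcal/mol; right-hand side less left-hand side, taken between the separate, relaxed molecules of the two sides: that is either member's reaction energy; free energy is meant at 298.15 K, with each molecule as an ideal gas at 1 atm; where two molecules become one, the free motion of two is traded for vibration in one, and the entropy so lost puts the reaction energy in free energy above the electronic one. In electronic energy the reaction energy of the methoxy member is -13.4 kcal/mol and that of the methyl member -18.6 kcal/mol: the methyl member is lower in reaction energy by 5.2 kcal/mol. The methoxy member's reaction energy in free energy amounts to 5.5 kcal/mol, the methyl member's to 1.3 kcal/mol: the methyl member is lower in reaction energy by 4.2 kcal/mol. The difference, the methyl member's reaction energy less the methoxy member's, is what a formal exchange would cost or give: the methyl member's reaction forwards together with the methoxy member's backwards. The methoxy member's reaction energy shifts by +18.9 kcal/mol between electronic energy and free energy; the methyl member's shifts by +19.9 kcal/mol; with its sign, the difference is -5.2 kcal/mol before and -4.2 kcal/mol after the change, 1.0 kcal/mol apart. For this class the count runs over 479 pairs, which draw on 470 reactions: one reaction energy shifts by 18.9 kcal/mol and a pair's difference by 0.3 kcal/mol (median sizes); in eight pairs out of ten the difference changes by 0.7 kcal/mol at most; a lower member can be named in electronic energy in 337 pairs: in free energy the same member is lower in 317, the other in none, and the call is too close in 20; this pair is part of that count. If a further pair from the class is to be judged, no correction is applied: the difference in electronic energy is taken over in free energy, and eight times out of ten that misses by 0.7 kcal/mol or less; the lower member stays the lower in 317 of 337 pairs that can be ranked; single reaction energies are shifted at least twice as much, 18.9 kcal/mol against 0.3 kcal/mol in the median; the counts compare one setting with the other and give no verdict on the harmonic treatment. Held against that rule, this pair's difference changes by 1.0 kcal/mol, outside the rule's 0.7 kcal/mol; and the methyl member keeps the lower reaction energy from electronic energy to free energy.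

How often such an estimate holds was counted on some computed cases of the class; for further cases it may hold less often.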